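`CN(C)[CH2:5][C:4]#[N:3]`

Two bonds matter here. C5-C4 breaks and C5-N3 forms. I start from `CN(C)[CH2:5][C:4]#[N:3]` and I want to reach `CN(C)[CH2:5][N+:3]#[C-:4]`. The methylene carbon C5 carries the dimethylamino group on one side and the cyano group on the other. In the product the same carbon is attached to N3, and C4 sits at the open end with a formal negative charge while N3 is formally positive. The triple bond between C4 and N3 is drawn on both sides. So C5 has to travel from one end of that unit to the other, and the reacting atoms C5, C4 and N3 close a ring of three atoms at the saddle point.

Now the forecast, made from the structures alone. The forecaster pictured C5 bridging the cyano unit sideways, held weakly by both ends. It reasoned that the parent rearrangement with a plain methyl group should carry a very large barrier from the nitrile side. It expected the bridged arrangement to have ion-pair character, with the migrating carbon turning cation-like and the cyano fragment turning cyanide-like. It then argued that the lone pair of the dimethylamino nitrogen next to C5 should delocalize into the emptying orbital and give iminium-like stabilization. From that it expected a barrier noticeably below the parent's. It also expected longer partial bonds, since a stabilized cation should tolerate them. It took the isonitrile to lie above the nitrile and so expected a transition state that would resemble the product, a late one. For the geometry it expected an almost symmetric bridge, with the forming contact to nitrogen somewhat longer than the breaking contact to carbon.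

I commit to that picture and turn to the calculation. The level is B3LYP-D3(BJ)/def2-SVP, gas phase. Geometry comes before energy. I begin with the reference lengths: the path has C5-C4 measuring 1.49 Å at the reactant end of the path and C5-N3 measuring 1.45 Å at the product end of the path. Where does C5 sit at the top? This level gives C5-N3 at 2.28 Å and C5-C4 at 2.24 Å at the transition state. How much bonding is left there? I find C5-C4 with a Wiberg bond order (IAO basis) of 0.26 and C5-N3 with a Wiberg bond order (IAO basis) of 0.20. Put as progress, C5-C4 has come 76% of the way from its reactant to its product Wiberg bond order, while C5-N3 has come 20% of the way from its reactant to its product Wiberg bond order. That gives a mean progress of 48% over the two forming and breaking bonds (by Wiberg bond order), along with a synchronicity of 0.41 at the transition state. As for the course of the path, the path runs in one stage, and along the path C5-C4 changes before C5-N3.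

Next question: does charge move the way an ion pair would ask? On the migrating carbon I read an IAO charge of -0.16 e on C5 at the reactant end of the path and an IAO charge of -0.03 e on C5 at the transition state. On the cyano carbon there is an IAO charge of 0.09 e on C4 at the reactant end of the path and an IAO charge of -0.26 e on C4 at the transition state. On the cyano nitrogen there is an IAO charge of -0.23 e on N3 at the reactant end of the path and an IAO charge of -0.35 e on N3 at the transition state.

Now the energies. At this level the climb comes out as a barrier of 45.7 kcal/mol in electronic energy above the minimum at the reactant end of the path. The whole step has a reaction energy of 16.9 kcal/mol in electronic energy.

Time to go through the guesses one by one. On the energy: the forecast of 52.0 kcal/mol for the barrier in electronic energy came out 6.3 kcal/mol too high. On the forming contact: the blind forecast of 2.05 Å for C5-N3 at the transition state came out 0.23 Å too short. On the breaking contact: the forecast of 1.95 Å for C5-C4 came out 0.29 Å too short. On where the saddle point lies along the path: the blind forecast that the transition state would be late does not hold: this is a central transition state.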